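In `N#CC[C:5]#[N+:3][S-:6].C1CC[C:7](=[O:4])C1>>N#CC[C:5]1=[N:3][S:6][C:7]2(CCCC2)[O:4]1`, the bonds to be made are C5-O4, between the nitrile carbon and the carbonyl oxygen, and S6-C7, between the sulfur and the carbonyl carbon. As drawn, from left to right, this step is a 1,3-dipolar cycloaddition of a nitrile sulfide to a carbonyl group. The left side holds two molecules. One is `N#CC[C:5]#[N+:3][S-:6]`, the nitrile sulfide. C5 bears a cyanomethyl group and is drawn with a triple bond to N3; N3 carries the formal positive charge and S6 the formal negative charge. The other is `[O:4]=[C:7]1CCCC1`, cyclopentanone, a five-membered carbocycle with a ketone group. Its carbonyl carbon is C7 and its oxygen is O4. The right side holds one molecule, `N#CC[C:5]1=[N:3][S:6][C:7]2(CCCC2)[O:4]1`, and the drawing puts a formal charge on neither N3 nor S6. No bond is drawn as gone altogether: O4-C7 drops to a single bond, and C5-N3, triple on the left, is a double bond on the right. The new ring runs through C5, N3, S6, C7 and O4, and the two new bonds close it. The product is a spiro compound of two five-membered rings that share one atom. That shared atom is C7, the former carbonyl carbon. The two reaction energies told here are taken between the separate, relaxed molecules of the two sides, as the product side's energy less the reactant side's; a single level serves throughout, B3LYP-D3(BJ)/def2-SVP in the gas phase, for geometries and harmonic frequencies too; in this class two molecules become one. This step has an electronic reaction energy of -36.1 kcal/mol; with zero-point energy it stands at -32.5 kcal/mol: a correction of +3.6 kcal/mol. Every vibration keeps some energy even at absolute zero, its zero-point energy; one molecule made from two has more vibrations than the two had together. Class aside, over 22,029 computed steps in which two molecules become one, none larger than 28 non-hydrogen atoms, the median of the corrections is +4.5 kcal/mol and four in five fall between +3.4 kcal/mol and +5.6 kcal/mol; for a step whose class is not counted, that gives: electronic reaction energy plus 4.5 kcal/mol, margin 1.1 kcal/mol. That margin comes from the classes counted, most of them cycloadditions, and holds less often outside them. In this class by itself 63 steps are counted: a median correction of +3.7 kcal/mol, with four in five from +3.1 kcal/mol to +4.6 kcal/mol; this step lies inside that range. The finer rule puts the reaction energy with zero-point energy of a further step of the class at its electronic reaction energy plus 3.7 kcal/mol, margin 0.9 kcal/mol, that range's farthest reach from its median; such a margin covers the correction alone and says nothing of how accurate either reaction energy is. For this step the coarser estimate is -31.6 kcal/mol, the computed value -32.5 kcal/mol: 0.9 kcal/mol away, inside the coarser rule's margin of 1.1 kcal/mol. With the class's median instead, -36.1 kcal/mol plus 3.7 kcal/mol makes -32.4 kcal/mol, 0.1 kcal/mol away from the computed -32.5 kcal/mol, inside the class's margin of 0.9 kcal/mol; on this step the class's rule is the closer of the two. This step's electronic reaction energy is better taken from ωB97M-V/def2-TZVP, which on the same geometries gives -43.9 kcal/mol.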